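`CC[C:3]#[N+:6][O-:8].CC[C:4]#[C:1]C>>CC[c:3]1[n:6][o:8][c:4](CC)[c:1]1C`

`CC[C:3]#[N+:6][O-:8].C[C:1]#[C:4]Br>>CC[c:3]1[n:6][o:8][c:4](Br)[c:1]1C`

Each of the two reactions drawn here, read from left to right, is a 1,3-dipolar cycloaddition of a nitrile oxide to an alkyne.

The ethyl member and the bromo member start from the same nitrile oxide, `CC[C:3]#[N+:6][O-:8]`. Its reacting atoms form the chain C3, N6, O8, with C3 triply bonded to N6, a positive charge on N6 and a negative charge on O8, and an ethyl group hangs on C3. The partner in each member is an alkyne with a triple bond between C1 and C4, and C1 carries a methyl group in both. The same two bonds form in both members: the new C3-C1 bond closes one side of the ring, and the new O8-C4 bond closes the other. No bond breaks as drawn. C3-N6 and C1-C4 are triple bonds in the starting materials and ring bonds in the products. The one group that is changed stands on C4: an ethyl group in the ethyl member, a bromine atom in the bromo member. It sits directly on a reacting atom, the alkyne carbon that takes part in the new O8-C4 bond. Each product is an isoxazole, a ring of five atoms running C3, N6, O8, C4, C1, and all three substituents stay on their carbons: `CCc1noc(CC)c1C` for the ethyl member and `CCc1noc(Br)c1C` for the bromo member.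

Gaps of 1.0 kcal/mol or less are left uncalled; all barriers here are electronic energies in the gas phase; the two barriers have the same kind of zero: the separated molecules; the geometries come from B3LYP-D3(BJ)/def2-SVP for both levels.

At B3LYP-D3(BJ)/def2-SVP one finds a barrier of 12.9 kcal/mol for the ethyl member and of 14.3 kcal/mol for the bromo member; the gap is 1.4 kcal/mol, and the lower barrier is the ethyl member's.

At B3LYP-D3(BJ)/def2-TZVP the barrier is 15.5 kcal/mol for the ethyl member and 16.4 kcal/mol for the bromo member; with 0.9 kcal/mol between the two, the barriers are too close to call.

From B3LYP-D3(BJ)/def2-SVP to B3LYP-D3(BJ)/def2-TZVP the ethyl member's barrier moves by +2.6 kcal/mol and the bromo member's by +2.1 kcal/mol; taken as the bromo member's barrier less the ethyl member's, the gap is +1.4 kcal/mol at B3LYP-D3(BJ)/def2-SVP and +0.9 kcal/mol at B3LYP-D3(BJ)/def2-TZVP, a move of 0.5 kcal/mol.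

Over 244 counted pairs, made of 171 reactions of this class, the median size of a barrier's move is 2.5 kcal/mol, that of a gap's move 0.3 kcal/mol; 0.8 kcal/mol or less is the move of eight gaps in ten; taken over the 130 pairs whose gap is called at B3LYP-D3(BJ)/def2-SVP: the same order at B3LYP-D3(BJ)/def2-TZVP in 112, the other order in none, too close to call in 18; the class's count takes in this pair too.

Should a further pair of this class come up, take the gap at B3LYP-D3(BJ)/def2-SVP as the estimate of the gap at B3LYP-D3(BJ)/def2-TZVP, usually to within 0.8 kcal/mol; a barrier by itself moves by 2.5 kcal/mol in the median, at least twice as far as a gap (0.3 kcal/mol); these numbers leave aside how near either level comes to the truth.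

This pair's gap moves by 0.5 kcal/mol, within the allowance of 0.8 kcal/mol; the order of the two is called at B3LYP-D3(BJ)/def2-SVP and too close to call at B3LYP-D3(BJ)/def2-TZVP.

How often such an estimate holds was counted on some computed cases of the class; for further cases it may hold less often.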